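`CS[C:9](=[S:8])[O:3][CH2:5][CH2:4]CC#N`

Let us begin with what stays the same in both reactions. C9 carries a methylthio group, the doubly bonded sulfur S8 and the oxygen O3; O3 is bonded to the methylene carbon C5, C5 to C4, and C4 carries the hydrogen H4. Drawn out for the cyanomethyl member, the step is `CS[C:9](=[S:8])[O:3][CH2:5][CH2:4]CC#N>>CS[C:9]([SH:8])=[O:3].N#CC[CH:4]=[CH2:5]`. The 3-chlorophenyl member starts from `CS[C:9](=[S:8])[O:3][CH2:5][CH2:4]c1cccc(Cl)c1` and uses the same reacting atoms. In both, H4-S8 forms, H4-C4 breaks and C5-O3 breaks, while C4-C5 and C9-O3 rise to double bonds and C9-S8 drops to a single bond. Both reactions give `CSC(=O)S` as one product.

One thing differs: the group on C4, cyanomethyl in one member and 3-chlorophenyl in the other. H4-C4 is lost at that carbon, and the group stands directly on it. How high is the barrier in each member? Which of the three drawn bonds answers to the change, and how far? Does the end of the step move with it?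

We need energies now. What follows is electronic energy at ωB97M-V/def2-TZVP on geometries from B3LYP-D3(BJ)/def2-SVP in the gas phase, with each barrier counted from the reactant at its lowest located minimum, wherever nothing else is named. For the two barriers, from the cyanomethyl member to the 3-chlorophenyl member the barrier in electronic energy above the reactant at its lowest located minimum at ωB97M-V/def2-TZVP//B3LYP-D3(BJ)/def2-SVP in the gas phase goes down by 1.7 kcal/mol, from 46.1 kcal/mol to 44.4 kcal/mol.

Now we turn to the two saddle points, where the reacting atoms form a ring of six atoms in each member. The group stands on C4. The next bond to ask about is H4-C4, then H4-S8, at the other end of the hydrogen's path. How long are they, and how does C5-O3 stand beside them? In the optimised structures we find 1.76 Å for H4-S8 and 1.26 Å for H4-C4 and 2.05 Å for C5-O3 at the transition state of the cyanomethyl member, and 1.76 Å for H4-S8 and 1.27 Å for H4-C4 and 1.99 Å for C5-O3 at the transition state of the 3-chlorophenyl member.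

To say how far each bond has come, we need a scale. By bond order is meant the Wiberg bond order in the IAO basis, at B3LYP-D3(BJ)/def2-SVP. Across the pair, the two members are about the same in the H4-S8 distance, the H4-C4 distance, the share of its change in bond order that H4-S8 has made, the share of its change in bond order that H4-C4 has made and the share of its change in bond order that C5-O3 has made, all at the transition state.

Now C5-O3, whose carbon C5 is bonded to C4. C5-O3 at the transition state of the 3-chlorophenyl member, 1.99 Å, is shorter than that bond at the transition state of the cyanomethyl member, 2.05 Å. Which bond has come further inside each member? At the transition state of the cyanomethyl member, C5-O3 is further along than H4-C4, and at the transition state of the cyanomethyl member, H4-S8 is less advanced than C5-O3. At the transition state of the 3-chlorophenyl member, C5-O3 is further along than H4-C4.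

Where on the path does the saddle point stand? The transition state is central in both members. And where does the step end? The reaction energy in electronic energy between the separate, relaxed molecules of the two sides at ωB97M-V/def2-TZVP//B3LYP-D3(BJ)/def2-SVP in the gas phase for the cyanomethyl member, 12.6 kcal/mol, and that for the 3-chlorophenyl member, 11.8 kcal/mol, are about the same.

One more pair of barriers goes on the board: the barrier in electronic energy above the reactant at its lowest located minimum at B3LYP-D3(BJ)/def2-SVP in the gas phase for the cyanomethyl member, 41.0 kcal/mol, is higher than that for the 3-chlorophenyl member, 38.6 kcal/mol.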